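`CC[N+:7](=[CH2:4])[O-:3].N#CC[N:1]=[CH2:2]`

As drawn, an ethyl group sits on N7 of the nitrone `CC[N+:7](=[CH2:4])[O-:3]`, and a cyanomethyl group sits on N1 of the imine `N#CC[N:1]=[CH2:2]`; the right-hand side is the single molecule `CC[N:7]1[CH2:4][CH2:2][N:1](CC#N)[O:3]1`.

As drawn, from left to right, this step is a 1,3-dipolar cycloaddition of a nitrone to an imine.

This way round is one of two ways in which these two partners could add; calculation alone does not settle which way such partners take in an experiment.

On the left, the nitrone has its methylene carbon C4 doubly bonded to N7, which bears a formal positive charge, and its oxygen O3 singly bonded to N7 with a formal negative charge. The imine is a neutral molecule in which the methylene carbon C2 is doubly bonded to N1. The cyano group of the imine stands one carbon away from N1, at the end of the cyanomethyl group. The product is a neutral molecule with a five-membered ring. Two bonds are new: C4-C2 forms between the two methylene carbons, and O3-N1 forms between the nitrone oxygen and the imine nitrogen. What is gone is the double bond of each partner: C4-N7 drops to a single bond, and C2-N1 drops to a single bond. O3 now stands between the two ring nitrogens N7 and N1, and both formal charges are gone.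

One set of geometries, optimised at B3LYP-D3(BJ)/def2-SVP, serves both levels; reaction energies are differences between the separate, relaxed molecules of the two sides; the comparison is of electronic energies in the gas phase.

The reaction energy of this step is 4.8 kcal/mol at B3LYP/def2-SVP, -1.0 kcal/mol at B3LYP-D3(BJ)/def2-SVP: a shift of -5.8 kcal/mol; the reaction energy's sign turns between the two levels.

Among the 73 steps counted for this class, shifts run from -8.5 kcal/mol to -6.2 kcal/mol in eight cases of ten, with a median of -7.5 kcal/mol; this step is not among those counted; it lies over that span.

Given a further step of the class, take 7.5 kcal/mol off its reaction energy at B3LYP/def2-SVP to estimate the one at B3LYP-D3(BJ)/def2-SVP, allowing 1.3 kcal/mol, that span's farthest reach from its median; what the margin covers is the shift's spread among the counted steps, not the error of either level.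

On this step: 4.8 kcal/mol less 7.5 kcal/mol gives -2.7 kcal/mol, against -1.0 kcal/mol at B3LYP-D3(BJ)/def2-SVP, 1.7 kcal/mol away, outside the margin.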